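`Cl[C:1]1=[CH:9][CH2:12][CH2:10][CH:4]=[CH:11]1.[CH2:8]=[CH2:2]`

To make: H12-C8 and H10-C2; to break: H12-C12 and C10-H10; the drawing is `Cl[C:1]1=[CH:9][CH2:12][CH2:10][CH:4]=[CH:11]1.[CH2:8]=[CH2:2]>>Cl[c:1]1[cH:9][cH:12][cH:10][cH:4][cH:11]1.[CH3:8][CH3:2]`. The step drawn here, read from left to right, is a transfer of two hydrogens from a dihydroarene to an alkene, drawn as one step. The dihydroarene `Cl[C:1]1=[CH:9][CH2:12][CH2:10][CH:4]=[CH:11]1` is a six-membered carbon ring with two double bonds and one chlorine. Its double bonds are C1-C9 and C4-C11, and the chlorine is on C1. The other reactant, `[CH2:8]=[CH2:2]`, is ethene: two methylene carbons, C8 and C2, joined by a double bond. Note to self on the ring's reacting atoms: C12 and C10 are neighbouring methylene carbons, and each carries one hydrogen besides the one it gives up, H12 on C12 and H10 on C10. Those two hydrogens land on different ends of ethene, the former H12 on C8 and the former H10 on C2. C8-C2 drops to a single bond, and the product `CC` is ethane. The ring product `Cl[c:1]1[cH:9][cH:12][cH:10][cH:4][cH:11]1` is chlorobenzene, where C12 and C10 each hold one hydrogen and C12-C10 gains double-bond character, along with C12-C9, C10-C4 and C11-C1. The level is B3LYP-D3(BJ)/def2-SVP in the gas phase, for geometries and harmonic frequencies too; for both reaction energies the reactant side's energy is taken off the product side's: a difference between the separate, relaxed molecules of the two sides; the class is one in which two molecules become two others; each species counts as an ideal gas at 1 atm, 298.15 K. This step's reaction energy: -43.5 kcal/mol in electronic energy, -41.7 kcal/mol in free energy; the correction is +1.8 kcal/mol. By itself the entropy term is +0.8 kcal/mol: no molecule is gained or lost, so little free motion is traded for vibration or back; the rest of the correction, +1.0 kcal/mol, is zero-point energy and thermal enthalpy. Leaving the class aside and counting all 2,071 computed steps in which two molecules become two others, none larger than 23 non-hydrogen atoms, the median of the corrections is +1.9 kcal/mol and four in five fall between +0.1 kcal/mol and +3.7 kcal/mol; so a step of no known class is estimated by its electronic reaction energy plus 1.9 kcal/mol, with 1.8 kcal/mol as the margin. A step run backwards has the opposite correction, though, so that estimate holds only for steps like those counted. The 42 steps counted for this class have their median correction at +1.2 kcal/mol, and four in five of the corrections lie between +0.2 kcal/mol and +1.7 kcal/mol; the step told here stands over that range. The class's rule gives a further step's reaction energy in free energy as its electronic reaction energy plus 1.2 kcal/mol, give or take 1.0 kcal/mol, as far as that range reaches from the median; the two margins come from how far the corrections scatter; the error of the level itself is in neither. This step by the coarser rule: -41.6 kcal/mol, against -41.7 kcal/mol from the calculation, a gap of 0.1 kcal/mol, inside that rule's margin of 1.8 kcal/mol. The class's rule on this step: -43.5 kcal/mol plus 1.2 kcal/mol gives -42.3 kcal/mol, 0.6 kcal/mol from the computed -41.7 kcal/mol, inside the class's margin of 1.0 kcal/mol; on this step the rule by the count of molecules is the closer of the two; a step beyond the end of the class's range that lies nearer the median can still lie inside the class's margin, which is that range's longer side.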